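Look at what sits where before doing anything else. The diazo ester `COC(=O)[CH:4]=[N+:8]=[N-:2]` carries its ester group on C4, and its two ends, C4 and N2, are the atoms that will bond to the alkyne. The alkyne `c1coc([C:7]#[CH:6])n1` has a hydrogen on C6 and an oxazol-2-yl ring on C7. Drawn out, the step is `COC(=O)[CH:4]=[N+:8]=[N-:2].c1coc([C:7]#[CH:6])n1>>COC(=O)[C@H:4]1[N:8]=[N:2][C:7](c2ncco2)=[CH:6]1`: C4-C6 forms, N2-C7 forms, and the product has a new ring of five atoms. The second member keeps the same diazo ester and swaps the alkyne for `FC(F)[C:7]#[CH:6]`, where a difluoromethyl group stands on C7. The one change sits directly on an atom that gains a bond; the ester on C4 stays as it was.

From these structures the forecaster reasoned that the flat oxazol-2-yl ring would conjugate with the triple bond. It expected the ring to spread out the charge that would gather on C7 on the approach of N2. The forecaster thought that the difluoromethyl group would pull electrons inductively and offer no conjugation. The forecaster judged that the ring would lower the empty orbital of the alkyne more than the two fluorines could. It concluded that the oxazol-2-yl alkyne would be the more reactive partner, and it guessed a size for the gap.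

Energies are given in electronic energy at ωB97M-V/def2-TZVP//B3LYP-D3(BJ)/def2-SVP in the gas phase, unless something else is named, and a barrier is counted from the separated molecules. On the two barriers themselves, the blind forecast that the oxazol-2-yl member would have the lower barrier does not hold: the barrier in electronic energy above the separated molecules at ωB97M-V/def2-TZVP//B3LYP-D3(BJ)/def2-SVP in the gas phase for the difluoromethyl member, 16.1 kcal/mol, is lower than that for the oxazol-2-yl member, 17.4 kcal/mol. The blind forecast of 2.0 kcal/mol for the gap by which the oxazol-2-yl member would lie below the other, both barriers taken in electronic energy above the separated molecules at ωB97M-V/def2-TZVP//B3LYP-D3(BJ)/def2-SVP in the gas phase, came out 3.3 kcal/mol too large. Set side by side, the barrier in electronic energy above the separated molecules at ωB97M-V/def2-TZVP//B3LYP-D3(BJ)/def2-SVP in the gas phase of the difluoromethyl member lies 1.3 kcal/mol below that of the oxazol-2-yl member.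

Now the transition states, one bond at a time. By bond order is meant the Wiberg bond order in the IAO basis, at B3LYP-D3(BJ)/def2-SVP. The swapped group stands on C7. The bond to look at next is N2-C7. In the calculation, N2-C7 at the transition state of the oxazol-2-yl member, 2.37 Å, is longer than that bond at the transition state of the difluoromethyl member, 2.30 Å. At the other end of the alkyne stands C6, the carbon that bonds to C4. Here C4-C6 at the transition state of the difluoromethyl member, 2.19 Å, is longer than that bond at the transition state of the oxazol-2-yl member, 2.15 Å. Turning from lengths to how far each bond has come, the two members are about the same in the share of its change in bond order that C4-C6 has made and the share of its change in bond order that N2-C7 has made, all at the transition state. On the place of the transition state along the path, the transition state is early in both members.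

At the end of the step, with the ring closed, the reaction energy in electronic energy between the separate, relaxed molecules of the two sides at ωB97M-V/def2-TZVP//B3LYP-D3(BJ)/def2-SVP in the gas phase for the oxazol-2-yl member, -50.2 kcal/mol, and that for the difluoromethyl member, -50.8 kcal/mol, are about the same. Back at the barriers, the barrier in electronic energy above the separated molecules at B3LYP-D3(BJ)/def2-SVP in the gas phase for the difluoromethyl member, 12.7 kcal/mol, is lower than that for the oxazol-2-yl member, 13.9 kcal/mol.

And which way does the N2-C7 distance at the transition state go with the barrier in this pair? In this pair the lower barrier in electronic energy above the separated molecules at ωB97M-V/def2-TZVP//B3LYP-D3(BJ)/def2-SVP in the gas phase goes with the shorter N2-C7 distance at the transition state.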